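Which bonds have to be made and broken in `N#Cc1ccc([C:4](=[CH2:3])[N-:2][N+:1]#[C:5]c2ccccc2)cc1>>N#Cc1ccc([C:4]2=[N:2][N:1]=[C:5](c3ccccc3)[CH2:3]2)cc1`? C5-C3 forms, and it joins the two ends of an open chain of five atoms. No pair of atoms bonded on the left is parted on the right.

As drawn, from left to right, this step is a 1,5-electrocyclisation of an N-vinyl nitrile imine.

What is the molecule on the left? C3 is a methylene end, double-bonded to C4. C4 carries a phenyl ring with a cyano group para to it, and it is singly bonded to N2. N2 bears a formal negative charge and is singly bonded to N1, which bears a formal positive charge. N1 is triple-bonded to C5, and C5 carries a plain phenyl ring.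

What is the molecule on the right? It is a neutral bicyclic-free structure of three rings joined by single bonds: the two aryl rings, and between them a new five-membered ring of three carbons and two nitrogens. Neither nitrogen bears a formal charge.

What becomes of the bonds along the chain? C4-C3 drops to a single bond. N2-C4 rises to a double bond. C5-N1, triple on the left, is double on the right.

What sits at the atoms of the new bond? C3 bears two hydrogens and is the saturated atom of the ring, flanked by C4 and C5. C5 bears its phenyl ring, and C4 its cyano-substituted ring, each on a ring carbon with a double bond to nitrogen.

Electronic energies in the gas phase are used throughout; the geometries come from B3LYP-D3(BJ)/def2-SVP and stay the same at both levels; by reaction energy is meant the difference between the reactant and the product, each at its lowest located minimum. The reaction energy of this step is -45.2 kcal/mol at M06-2X/def2-TZVP, -51.3 kcal/mol at ωB97M-V/def2-TZVP, a shift of -6.1 kcal/mol. Over 133 counted steps of this class, the same change of level shifts the reaction energy by -5.8 kcal/mol in the median, by -6.5 kcal/mol to -5.1 kcal/mol in eight of ten; this step is among those counted and lies inside that span. As to a further step of the class, its reaction energy at M06-2X/def2-TZVP less 5.8 kcal/mol stands for the one at ωB97M-V/def2-TZVP; the margin is 0.7 kcal/mol (how far the span above reaches from its median); such a margin covers the move from one level to the other and says nothing of the error left at the second. On this step: -45.2 kcal/mol less 5.8 kcal/mol gives -51.0 kcal/mol, against -51.3 kcal/mol at ωB97M-V/def2-TZVP; 0.3 kcal/mol apart, inside the margin.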